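`C[C@@H:8]1[O:5][CH2:3]1`

A methyl group and one hydrogen sit on C8, two hydrogens, H3 among them, sit on C3, and O5 bridges these two carbons in the three-membered ring of propylene oxide: `C[C@@H:8]1[O:5][CH2:3]1>>C[CH2:8][O+:5]=[CH-:3]`. The steps of its class are taken from two public data sets and computed anew: those in which the same pattern of bonds between the same elements forms, breaks and changes in order. Every bond drawn in the reactant is single, and O5 is its one heteroatom, bearing nothing beyond the two ring carbons. The methyl group is the one substituent on the ring other than hydrogen; it stands on C8, and C3 has none. No second molecule enters: the step turns one molecule into an isomer, and the atoms on the two sides are the same. Four bonds among the named atoms change. C3-H3 breaks and C8-H3 forms, which carries H3 across from C3 to C8, the carbon that holds the methyl group. C8-C3 breaks, and this opens the ring. C3-O5 rises to a double bond. O5 stays bonded to C8 as drawn, and the methyl group, the unnamed hydrogen on C8 and the unnamed hydrogen on C3 stay on their carbons. At the saddle point three of the four named atoms form a ring, and a bond that changes lies outside it. The product, `[CH-:3]=[O+:5][CH2:8]C`, holds no ring: an ethyl group, new in the molecule, now stands on O5, which bears a formal positive charge, while C3 bears a single hydrogen and a formal negative charge, and the two charges leave the molecule neutral overall. The geometries come from B3LYP-D3(BJ)/def2-SVP; the barriers, electronic energies in the gas phase, count from the minimum at the reactant end of the path. The barrier of this step: 79.7 kcal/mol at M06-2X/def2-TZVP; 77.9 kcal/mol at ωB97M-V/def2-TZVP; the move, -1.8 kcal/mol. Eight of ten of the 223 steps of its class computed alike show a move between -2.2 kcal/mol and -0.2 kcal/mol, with a median of -0.8 kcal/mol: this step lies inside that span. What to allow for on a next step of this class computed alike: 1.4 kcal/mol around the barrier at M06-2X/def2-TZVP with the class's median added, as in eight of ten or more of these steps. On this step itself 79.7 kcal/mol with the median added gives 78.9 kcal/mol, 1.0 kcal/mol from the 77.9 kcal/mol at ωB97M-V/def2-TZVP: within that allowance; with nothing added the two barriers lie 1.8 kcal/mol apart; this step is one of the 223 steps counted.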